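Three bonds carry this step, and you can read them straight off the scheme `CCC[CH2:7][S:1][S@@:3](C)=[O:4]>>CCC[CH:7]=[S:1].C[S:3][OH:4]`: H7-O4 has to form, while H7-C7 and S1-S3 have to break. Let us go through the drawing together. On the left you have `CCC[CH2:7][S:1][S@@:3](C)=[O:4]`, one single molecule. Its four-carbon chain ends in C7, and C7 carries H7 and S1. S1 is bonded to S3, and S3 carries a methyl group and the doubly bonded O4. On the right you have two molecules, `CCC[CH:7]=[S:1]` and `C[S:3][OH:4]`. H7 has moved from C7 to O4. C7-S1 rises to a double bond, and S3-O4 drops to a single bond. So the carbon chain and S1 end up in one molecule, and the methyl group, S3, O4 and H7 in the other. Now count round the reacting atoms H7, C7, S1, S3 and O4: at the transition state they form a ring of five atoms. As drawn, from left to right, this step is a syn elimination of a thiosulfinate over five centres, giving a thiocarbonyl compound and a sulfenic acid.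

Several matters are open for you now, and we take each one as we reach it on the path. Two conventions apply from here on. What follows is electronic energy at B3LYP-D3(BJ)/def2-SVP in the gas phase, with each barrier counted from the minimum at the reactant end of the path, wherever nothing else is named. Charges are IAO charges and bond orders are Wiberg bond orders in the IAO basis. The path runs in one stage.

Keep your eye on H7-O4, H7-C7 and S1-S3: the point at 24% of the stretch of the path in which the bonds change has an electronic energy at B3LYP-D3(BJ)/def2-SVP in the gas phase of 7.6 kcal/mol above the minimum at the reactant end of the path, with 1.68 Å for H7-O4 (bond order 0.12), 1.12 Å for H7-C7 (0.81), 2.51 Å for S1-S3 (0.61). Where does the transition state lie? The transition state is reached at 48% of the stretch of the path in which the bonds change. What do H7-O4, H7-C7 and S1-S3 look like at that spot? The point at 48% of the stretch of the path in which the bonds change has an electronic energy at B3LYP-D3(BJ)/def2-SVP in the gas phase of 16.2 kcal/mol above the minimum at the reactant end of the path, with 1.22 Å for H7-O4 (bond order 0.46), 1.38 Å for H7-C7 (0.43), 2.60 Å for S1-S3 (0.40). How high is that point? The calculation gives a barrier of 16.2 kcal/mol at B3LYP-D3(BJ)/def2-SVP in the gas phase, in electronic energy, above the minimum at the reactant end of the path. Beside it stands a barrier of 27.5 kcal/mol at ωB97M-V/def2-TZVP//B3LYP-D3(BJ)/def2-SVP in the gas phase, in electronic energy, above the minimum at the reactant end of the path. Is this transition state early or late? Early or late is judged here by the bond orders: on average the three forming and breaking bonds have come 54% of their way at the transition state (early under 40%, late over 60%), which makes it central; the place on the way, in per cent of the stretch, is a second measure. Which of H7-C7 and H7-O4 has come further there? H7-C7 and H7-O4 are about equally far along at the transition state. Over the whole stretch, do these two change one after the other? Along the path H7-C7 and H7-O4 change together.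

Then look again at H7-C7 and S1-S3: the point at 97% of the stretch of the path in which the bonds change has an electronic energy at B3LYP-D3(BJ)/def2-SVP in the gas phase of 8.2 kcal/mol above the minimum at the reactant end of the path, with 0.99 Å for H7-O4 (bond order 0.79), 1.98 Å for H7-C7 (0.07), 2.92 Å for S1-S3 (0.13). The step as a whole comes with a 6.7 kcal/mol reaction energy at B3LYP-D3(BJ)/def2-SVP in the gas phase, in electronic energy, between the minima at the two ends of the path. Oxidised sulfur needs a larger basis than def2-SVP. This step's reaction energy is better taken from ωB97M-V/def2-TZVP, which on the same geometries gives +16.1 kcal/mol.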